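`C/[N:4]=[CH:5]/[CH:2]=[CH:8]\[O:1][C:9](=O)c1c(F)c(F)c(F)c(F)c1F`

N4-C9 has to be made and O1-C9 has to be broken to get across this reaction: `C/[N:4]=[CH:5]/[CH:2]=[CH:8]\[O:1][C:9](=O)c1c(F)c(F)c(F)c(F)c1F>>C[N:4](/[CH:5]=[CH:2]\[CH:8]=[O:1])[C:9](=O)c1c(F)c(F)c(F)c(F)c1F`. The step drawn here, read from left to right, is a 1,5-shift of an acyl group from oxygen to nitrogen. On the left stands `C/[N:4]=[CH:5]/[CH:2]=[CH:8]\[O:1][C:9](=O)c1c(F)c(F)c(F)c(F)c1F`, an open chain with an imine at one end and an enol ester at the other. N4 is the imine nitrogen, double-bonded to C5 and bearing a methyl group. O1 is the ester oxygen that ties the vinyl carbon C8 to the acyl carbon C9. C2 links C5 to C8, and as drawn C5 and O1 stand cis across C2-C8. C9 is the carbonyl carbon of a pentafluorobenzoyl group: a benzene ring with fluorine on all five free positions, attached to C9 through its sixth. The carbonyl oxygen on C9 is a separate atom from O1 and carries no label. On the right stands `C[N:4](/[CH:5]=[CH:2]\[CH:8]=[O:1])[C:9](=O)c1c(F)c(F)c(F)c(F)c1F`, a tertiary amide built on N4 and C9, whose nitrogen is also the nitrogen of an enamide through C5. The chain ends in an aldehyde, with O1 as the oxygen on C8, and as drawn N4 and C8 stand cis across C5-C2. Along the chain, N4-C5 drops to a single bond, C5-C2 rises to a double bond, C2-C8 drops to a single bond and C8-O1 rises to a double bond. The class is one in which one molecule becomes another; a single level serves throughout, B3LYP-D3(BJ)/def2-SVP in the gas phase, for geometries and harmonic frequencies too; both reaction energies are differences between the reactant and the product, each at its lowest located minimum, product side less reactant side; each species counts as an ideal gas at 1 atm, 298.15 K. This step has an electronic reaction energy of -9.4 kcal/mol; in free energy it stands at -7.6 kcal/mol: a correction of +1.8 kcal/mol. The entropy term alone comes to +1.5 kcal/mol: as many molecules leave as entered, and what changes is mostly vibration; the rest of the correction, +0.3 kcal/mol, is zero-point energy and thermal enthalpy. Whatever the class, over 14,077 computed steps in which one molecule becomes another, the largest with 26 non-hydrogen atoms, the middle one of the corrections is 0.0 kcal/mol; four in five stay between -1.7 kcal/mol and +2.8 kcal/mol; where no class is known, nothing is added to the electronic reaction energy; keep a margin of 2.8 kcal/mol. Narrowed to this class (156 counted steps) the median correction is +1.4 kcal/mol and four in five fall between +0.5 kcal/mol and +2.4 kcal/mol; the step told here stands inside that range. The reaction energy in free energy of a further step of this class is estimated by its electronic reaction energy plus 1.4 kcal/mol, the margin being 1.0 kcal/mol (how far that range reaches from its median); neither margin says how accurate a reaction energy is at this level: each measures the spread of the correction. This step by the coarser rule: -9.4 kcal/mol unchanged, against -7.6 kcal/mol from the calculation, a gap of 1.8 kcal/mol, inside that rule's margin of 2.8 kcal/mol. By the class's median, -9.4 kcal/mol plus 1.4 kcal/mol, the estimate for this step is -8.0 kcal/mol: a gap of 0.4 kcal/mol to the computed -7.6 kcal/mol, inside the class's margin of 1.0 kcal/mol; of the two the class's rule lands nearer.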